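Look at the board with me: `C=C/[CH:8]=[N+:6](\C)[CH2-:2].CO[CH:1]=[CH2:7]>>C=C[C@@H:8]1[N:6](C)[CH2:2][CH2:7][C@H:1]1OC`. What comes to mind when you have only these structures in front of you? The forecaster thought of a mismatch at once, with an electron-rich dipole meeting an alkene that the methoxy group should enrich as well. The filled orbital of the ylide should find no low-lying empty orbital on the alkene, and that should push the barrier up. A second worry concerned the vinyl group on C8. It was expected to spread the ylide charge and steady the reactant, and that should make the new bonds dearer. What figure would you write down for the barrier? The forecaster judged its figure from these two worries.

What about the two contacts at the transition state? The forecaster expected them to differ. The forecaster reasoned that C2 and C7 would join most easily because neither end would carry a substituent and C7 should be the most nucleophilic carbon of the alkene. C2-C7 should therefore be the shorter contact. The forecaster expected C8-C1 to stay longer because the vinyl group on C8 and the methoxy group on C1 should make that union less favourable.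

And the look of the transition state? The forecaster argued that trading a pi system and a charge-separated dipole for two strong sigma bonds should release a great deal of energy. The transition state should then resemble the reactants, with long forming bonds, and it should come early.

Now turn to the calculation.

The step drawn here, read from left to right, is a 1,3-dipolar cycloaddition of an azomethine ylide to an alkene. Partner A is `C=C/[CH:8]=[N+:6](/[CH2-:2])C`, which bears C2, N6 and C8, and partner B is `[CH2:7]=[CH:1]OC`, which bears C1 and C7. The path runs in one stage, and the transition state on it has a single imaginary frequency of 381i cm-1.

How high is that transition state? Unless something else is named, an energy here is an electronic energy at B3LYP-D3(BJ)/def2-TZVP on geometries from B3LYP-D3(BJ)/def2-SVP in the gas phase and a barrier is counted from the separated molecules. The first figure to look at is a barrier that comes to 2.1 kcal/mol above the separated molecules, in electronic energy at B3LYP-D3(BJ)/def2-SVP in the gas phase. Next comes a barrier that comes to 5.6 kcal/mol above the separated molecules, in electronic energy at B3LYP-D3(BJ)/def2-TZVP//B3LYP-D3(BJ)/def2-SVP in the gas phase. The blind forecast of 16.0 kcal/mol for the barrier in electronic energy above the separated molecules at B3LYP-D3(BJ)/def2-TZVP//B3LYP-D3(BJ)/def2-SVP in the gas phase was 10.4 kcal/mol too high.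

What is that climb made of? The 9.0 kcal/mol of electronic energy to distort partner A, the 5.6 kcal/mol of electronic energy to distort partner B and the electronic interaction energy of -12.5 kcal/mol between them add up to the barrier of 2.1 kcal/mol in electronic energy above the separated molecules at B3LYP-D3(BJ)/def2-SVP in the gas phase. Over the whole step, the calculation arrives at a reaction energy of -50.3 kcal/mol between the separate, relaxed molecules of the two sides, in electronic energy at B3LYP-D3(BJ)/def2-TZVP//B3LYP-D3(BJ)/def2-SVP in the gas phase.

Let us go to the geometry. The optimised structure has C2-C7 measuring 2.27 Å at the transition state. The forecast of 2.20 Å for C2-C7 was 0.07 Å too short, which counts as a hit. Now the other contact, with C8-C1 measuring 2.46 Å. The forecast of 2.45 Å for C8-C1 was 0.01 Å too short, which counts as a hit.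

Finally, the bonding itself. The bond orders are of Wiberg's kind, in the IAO basis and the charges are IAO charges, at B3LYP-D3(BJ)/def2-SVP. The two new bonds stand at a C2-C7 bond order of 0.35 at the transition state and a C8-C1 bond order of 0.24. In the bonds of the two partners you find a C8-N6 bond order of 1.24, an N6-C2 bond order of 1.29 and a C1-C7 bond order of 1.54. C2-C7 has made 35% of its change in bond order, and C8-C1 has made 25% of its change in bond order. The two forming bonds have made 30% of their change in bond order on average. The blind forecast that the transition state would be early holds: the transition state is early. This step's reaction energy is better taken from ωB97M-V/def2-TZVP, which on the same geometries gives -65.9 kcal/mol.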